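`c1[cH:7][c:10](-[c:6]2[c:1]([CH3:3])nn3[C@H](NC(=[N:2][c:9]23)C)NC(COC)COC)[c:8](cc1Cl)[Cl:4]`

The moving part is the single bond C6-C10 in `c1[cH:7][c:10](-[c:6]2[c:1]([CH3:3])nn3[C@H](NC(=[N:2][c:9]23)C)NC(COC)COC)[c:8](cc1Cl)[Cl:4]`. It joins a benzene ring carrying two chlorine atoms to a five-membered ring with two adjacent nitrogens, and that ring is fused along one edge to a six-membered ring holding three nitrogens. The motion is the passage of two linked aromatic rings through one plane. The six-membered ring bears a methyl group on one carbon and, on its single stereocentre, an amino group whose substituent has two methoxymethyl arms. These groups lie several bonds from the axis, and the second chlorine of the benzene ring stands opposite C10, on the far side of that ring. OrbMol v2 (a neural network potential) supplied energies and geometries. The drawing gives the neighbours of the bond directly. Of the four atoms beside the axis, C8 bears a chlorine, C7 bears a hydrogen, C9 belongs to a fused ring and C1 bears a methyl group. N2 is bonded to C9, H7 to C7 and Cl4 to C8, while H3 belongs to the methyl group on C1. Going through the plane brings C9 past C7 and C1 past C8. The passage with C9 facing C8 was not computed.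

The drawing leaves several matters open. How far does the ring pair turn on its way through? Does the axis yield, and does the angle at C10 open? Which contact is tightest on each edge? What does the passage cost, and how do the end points compare?

The shape comes first. The twist of one ring against the other goes from about 60° at the outset to 1° at the top and to about 55° at the finish. The torsion C9-C6-C10-C8 measures 180° at the top. C6-C10 passes from 1.47 Å through 1.50 Å at the top to 1.47 Å, and the angle C6-C10-C8 is 123° at the outset, 129° at the top and 123° at the finish. The two edges of the passage come next. Where C9 passes C7, the nearest approach is N2···H7 at 2.00 Å. On the edge where C1 faces C8, the closest contact at the top is H3···Cl4 at 2.65 Å. The potential imitates ωB97M-V in def2-TZVPD.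

The energies follow along the same path. Barriers start from the starting minimum, as gas-phase electronic energy, except where stated. The passage runs through a saddle point 11.8 kcal/mol above the start in electronic energy, and the same point gives 13.9 kcal/mol as the free energy of activation at 298 K (low modes after Grimme). The path was followed from one starting conformer. The end points remain to be compared. End minus start comes to 0.0 kcal/mol in electronic energy, and the two count as level, and in free energy at 298 K the end lies at 0.2 kcal/mol against the start.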